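Let us put up what the forecaster could see, and what not. On the board stand the drawn structures: the reactant `C=[C:2]1C[N:3](C)[C:1](=O)[O:8]1` and the two products, `C=[C:2]1C[N:3]1C` and `O=[C:1]=[O:8]`. The list of changing bonds was given as well. Energies, lengths and bond orders were hidden from the forecaster.

We read the drawing ourselves for a moment. The reactant is a five-membered ring. In it N3 carries a methyl group and is bonded to the carbonyl carbon C1. O8 links C1 to C2, and C2 carries the exocyclic methylene group. A ring methylene sits between C2 and N3. Between reactant and products, N3-C2 forms, C2-O8 breaks and N3-C1 breaks. What remains is a three-membered ring with the exocyclic double bond, plus carbon dioxide. The reacting atoms N3, C1, O8 and C2 make up a ring of four atoms at the transition state.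

Now the forecast. The forecaster reasoned that substitution at a vinylic carbon inside a ring should be geometrically awkward. It reasoned that a three-membered ring would have to close while two strong bonds are cleaved. With no catalyst and no polar medium to steady any separation of charge, the forecaster expected a very high barrier. The forecaster judged that the formation of carbon dioxide would repay the cost only in part, and that the transition state should therefore look like the products. It pictured N3-C1 as largely broken there. The new N3-C2 contact was expected to be well advanced, though longer than a finished ring bond. The forecaster thought that the nitrogen lone pair would engage C2 once the link to C1 gave way. The forecaster concluded that the transition state would be late.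

The RGD1 data set reports no path followed from this saddle point at a DFT level; it assigned the saddle point to this reaction with a trained classifier. The saddle point and the energies are the set's: electronic energies at B3LYP-D3/TZVP in the gas phase, each side as the set optimised it, each molecule on its own. Ours, at B3LYP-D3(BJ)/def2-SVP on the set's geometries, are the bond orders (Wiberg, IAO basis) and the IAO charges.

We begin with the geometry of the four-membered ring of reacting atoms. For the new bond the optimised saddle point has an N3-C2 distance of 1.82 Å at the transition state. On that contact, the forecast of 1.65 Å for N3-C2 was 0.17 Å too short. The bond from nitrogen to the carbonyl carbon comes next, and here we find an N3-C1 distance of 1.50 Å. The forecast of 2.20 Å for N3-C1 was 0.70 Å too long. The third side of the ring shows a C2-O8 distance of 2.07 Å.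

The bond orders describe the same picture. In the calculation, the bond order of N3-C1 at the transition state, 0.83, is larger than that of C2-O8, 0.29. The forming bond appears as N3-C2 with a bond order of 0.50 at the transition state, and the bond inside the departing fragment as C1-O8 with a bond order of 1.36.

How far has each bond come, as a share of its own change? For the two breaking bonds, C2-O8 has made 72% of its change in bond order, and N3-C1 has made 29% of its change in bond order. For the forming one, N3-C2 has made 43% of its change in bond order. The guess that the nitrogen would engage C2 once the link to C1 gave way does not hold: N3-C2 is more advanced than N3-C1. Comparing the bonds at C2, at the transition state, N3-C2 is less advanced than C2-O8. Over the whole set, the three forming and breaking bonds have made 48% of their change in bond order on average at the transition state. As to the look of the transition state, the blind forecast that the transition state would be late does not hold: the saddle point is central.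

Now the energies. Between the two sides, the data set has a reaction energy of 30.3 kcal/mol. For the back reaction there is a 46.1 kcal/mol reverse barrier above the separate products. In the forward direction we write on the board a barrier of 76.4 kcal/mol above the reactant. Against this number, the blind forecast of 85.0 kcal/mol for the barrier was 8.6 kcal/mol too high.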